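I start with what the forecaster could see: the structures, the bonds that change, the level, the medium and the question. It could see no number of the calculation. I take the same view. The step as drawn is `CS(=O)(=O)[N:6]=[N+:5]=[N-:4].OC[C:7]#[CH:2]>>CS(=O)(=O)[n:6]1[n:5][n:4][cH:2][c:7]1CO`.

The step drawn here, read from left to right, is a 1,3-dipolar cycloaddition of an azide to an alkyne.

Partner A is `CS(=O)(=O)[N:6]=[N+:5]=[N-:4]`, which bears N4, N5 and N6, and partner B is `[CH:2]#[C:7]CO`, which bears C2 and C7.

I read the drawing. The sulfonyl group sits on N6. N4 is the terminal nitrogen. The hydroxymethyl group sits on C7, and C2 carries the hydrogen. Two bonds form, N6-C7 and N4-C2, and a ring of five atoms closes.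

Now the forecaster's line of thought. The forecaster reasoned that the sulfonyl group would pull electron density out of the azide. It reasoned that N4 should then be the more electrophilic end of partner A. It expected C2 to be the more nucleophilic end of partner B because the hydroxymethyl group on C7 should donate weakly. The forecaster expected N4-C2 to be the more advanced of the two new bonds. It guessed a length for each bond, with N4-C2 the shorter.

Then the height. The forecaster reasoned that both partners would have to bend. It reasoned that the sulfonyl group would narrow the orbital gap to the alkyne and that the forming ring would pull the barrier down. It guessed a figure for the barrier above the complex of the two partners. The forecaster judged the transition state to be early because both new bonds should still be long and partner B only partly bent.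

Now the calculation. I go to the saddle point. It has a single imaginary frequency of 385i cm-1. Of the stretching of the two forming bonds in the imaginary mode, N4-C2 makes up 71%.

I take the new bond at N6. The optimised structure has N6-C7 measuring 2.28 Å at the transition state. The forecast of 2.35 Å for N6-C7 came out 0.07 Å too long, which counts as a hit.

I move to the new bond at N4. The same structure has N4-C2 measuring 2.11 Å. The forecast of 2.15 Å for N4-C2 came out 0.04 Å too long, which counts as a hit.

I check the closed ring at the other end. It has N6-C7 measuring 1.38 Å at the product end of the path and N4-C2 measuring 1.37 Å.

Lengths are one yardstick. Bond orders are another. The bond orders are of Wiberg's kind, in the IAO basis and the charges are IAO charges, at B3LYP-D3(BJ)/def2-SVP. The two new contacts show an N6-C7 bond order of 0.22 at the transition state and an N4-C2 bond order of 0.33. Inside partner A I find an N6-N5 bond order of 1.39 and an N5-N4 bond order of 2.14. Partner B has a C7-C2 bond order of 2.53. The two forming bonds have made 22% of their change in bond order on average.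

Where does that put the transition state on the path? The blind forecast that the transition state would be early holds: this is an early transition state. Along the path the bonds change in one stage.

Now the energy. The setting, unless another is named: electronic energy, ωB97M-V/def2-TZVP//B3LYP-D3(BJ)/def2-SVP, the gas phase, with a barrier measured from the complex of the two partners.

I begin with the orbitals. Partner A has the HOMO of partner A at -8.2 eV at B3LYP-D3(BJ)/def2-SVP and the LUMO of partner A at -2.1 eV at B3LYP-D3(BJ)/def2-SVP. Partner B has the HOMO of partner B at -7.5 eV at B3LYP-D3(BJ)/def2-SVP and the LUMO of partner B at 0.4 eV at B3LYP-D3(BJ)/def2-SVP. I pair them across. The gap from the HOMO of partner B to the LUMO of partner A at B3LYP-D3(BJ)/def2-SVP, 5.4 eV, is smaller than the gap from the HOMO of partner A to the LUMO of partner B at B3LYP-D3(BJ)/def2-SVP, 8.6 eV.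

I commit to the whole step next. It carries a reaction energy of -60.8 kcal/mol in electronic energy between the minima at the two ends of the path at ωB97M-V/def2-TZVP//B3LYP-D3(BJ)/def2-SVP in the gas phase.

Then the price of bending. The electronic distortion energy of partner A at B3LYP-D3(BJ)/def2-SVP in the gas phase, 23.2 kcal/mol, is larger than that of partner B, 8.8 kcal/mol. Against that stands an electronic interaction energy of -27.1 kcal/mol between the two distorted partners at the transition state at B3LYP-D3(BJ)/def2-SVP in the gas phase. The 23.2 kcal/mol of electronic energy to distort partner A, the 8.8 kcal/mol of electronic energy to distort partner B and the electronic interaction energy of -27.1 kcal/mol between them add up to the barrier of 4.9 kcal/mol in electronic energy above the separated molecules at B3LYP-D3(BJ)/def2-SVP in the gas phase.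

One barrier remains, the one counted from the complex. The climb comes out as a 22.0 kcal/mol barrier in electronic energy above the complex of the two partners at ωB97M-V/def2-TZVP//B3LYP-D3(BJ)/def2-SVP in the gas phase. The blind forecast of 17.0 kcal/mol for the barrier in electronic energy above the complex of the two partners at ωB97M-V/def2-TZVP//B3LYP-D3(BJ)/def2-SVP in the gas phase came out 5.0 kcal/mol too low.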